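`C[C@:3]12[C@H](C3CCC3)C[C@H:4]([CH:6]=[N:9]1)[N:1]=[N:7]2`

In the reactant, C3 carries a methyl group and is bonded to N7 and N9, and its fourth neighbour is a ring carbon that bears a cyclobutyl group. C4 carries one hydrogen and is bonded to N1, C6 and a methylene carbon, and that methylene leads to the carbon with the cyclobutyl group. The reaction as drawn is `C[C@:3]12[C@H](C3CCC3)C[C@H:4]([CH:6]=[N:9]1)[N:1]=[N:7]2>>C[C:3]1=[N:9][CH:6]=[CH:4]C[C@H]1C1CCC1.[N:1]#[N:7]`.

The reactant is a bridged bicycle with C3 and C4 at the bridgeheads. Three bridges of two atoms each run between them. One is the azo unit, N7 and N1, joined by a double bond. One is the imine unit, N9 and C6, also joined by a double bond. The third is the saturated pair of carbons with the cyclobutyl group. Any two bridges with the bridgeheads make a six-membered ring.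

Now read the change. C3-N7 breaks and N1-C4 breaks, two bonds in all, and the azo bridge leaves as dinitrogen, `[N:1]#[N:7]`, with N7-N1 as its triple bond. In the remaining ring, C3-N9 rises to a double bond, C6-N9 drops to a single bond and C4-C6 rises to a double bond. The product is `C[C:3]1=[N:9][CH:6]=[CH:4]C[C@H]1C1CCC1`. Walk round its ring from C3: N9, C6, C4, the methylene, the carbon with the cyclobutyl group, and C3 again, six atoms. The chain C3, N9, C6, C4 has a double bond at each end, and the methyl group stays on C3. The carbon with the cyclobutyl group remains a stereocentre, whereas C3 and C4 are stereocentres in the reactant alone.

No structure was relaxed in a solvent: each number there rests on single points at the gas-phase geometries and is set against the gas phase; energies are electronic, at B3LYP-D3(BJ)/def2-SVP, the barrier counted from the minimum at the reactant end of the path; 0.5 kcal/mol or less counts as about the same. For this loss of dinitrogen the calculation finds a barrier of 7.0 kcal/mol in the gas phase. In the conductor-like model acetonitrile raises the barrier by 1.9 kcal/mol and toluene raises it by 1.0 kcal/mol. In SMD acetonitrile raises the barrier by 2.3 kcal/mol and toluene raises it by 1.1 kcal/mol. The conductor-like model and SMD lie within 0.5 kcal/mol of each other in the barrier, for each solvent. The charges are IAO charges. The labelled atoms are the bridgehead carbons C3 and C4, the azo nitrogens N7 and N1, and the imine atoms N9 and C6; at them C3-N7 and N1-C4 break, N7-N1 becomes a triple bond, C3-N9 and C4-C6 rise to double bonds, and C6-N9 drops to a single bond. The labelled atoms bear about as much charge, whatever its sign, at the transition state as at the reactant end of the path. In every 100 steps computed alike whose labelled atoms bear about as much charge, signs aside, at the transition state, acetonitrile in the conductor-like model lowers the barrier in 51, raises it in 16 and leaves it about the same in 33: this step belongs to the 16 with the higher barrier; in SMD acetonitrile raises this step's barrier.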